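`COC(=O)C[C:7]1=[C:4](C)[N:8](C)[C:9](=[O:5])[C:3]1=O`

The bonds that have to be broken are N8-C9 and C9-C3, in the reaction `COC(=O)C[C:7]1=[C:4](C)[N:8](C)[C:9](=[O:5])[C:3]1=O>>COC(=O)C[C:7](/[C:4](C)=[N:8]/C)=[C:3]=O.[C-:9]#[O+:5]`. As drawn, from left to right, this step is a loss of carbon monoxide from a pyrrole-2,3-dione to an imidoylketene. The reactant is a five-membered ring built from C7, C4, N8, C9 and C3, with a double bond between C7 and C4. C4 bears a methyl group, and N8 bears a second methyl group. C9 is the amide carbonyl carbon of the ring: it carries O5 and is bonded to N8 on one side and to C3 on the other. C3 is a ketone carbon with its own carbonyl oxygen, and it is bonded to C9 and C7. C7 carries the side chain, a methylene group joined to a methyl ester. Both bonds to be broken end at C9, so C9 departs from the ring with O5 and the ring opens. Four further changes take place between atoms that stay bonded. N8-C4 rises to a double bond, C3-C7 rises to a double bond, C9-O5 rises to a triple bond, and C7-C4 drops to a single bond. The open-chain product has two new units: a ketene, in which C3 bears its oxygen and is doubly bonded to C7, and an imine between C4 and N8, with each of these two atoms still bearing its methyl group. The second product is carbon monoxide, made up of C9 and O5. The geometries come from B3LYP-D3(BJ)/def2-SVP; the barriers, electronic energies in the gas phase, count from the reactant at its lowest located minimum. This step's barrier is 48.1 kcal/mol at M06-2X/def2-TZVP and 48.2 kcal/mol at ωB97M-V/def2-TZVP: it moves by +0.1 kcal/mol. For that change the class's median is +0.1 kcal/mol over 176 steps computed alike; eight of ten lie between -0.3 kcal/mol and +0.5 kcal/mol; this step lies inside that span. Between M06-2X/def2-TZVP and ωB97M-V/def2-TZVP the class's median move is small, +0.1 kcal/mol: on a next step of this class computed alike it is the allowance that counts: 0.4 kcal/mol around the barrier at M06-2X/def2-TZVP with the median added, as in eight of ten or more of these steps. On this step itself 48.1 kcal/mol with the median added gives 48.2 kcal/mol, 0.0 kcal/mol from the 48.2 kcal/mol at ωB97M-V/def2-TZVP: within that allowance; without the median added the miss is 0.1 kcal/mol; this step is one of the 176 steps counted.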